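`C1CC[CH:2]=[N+:9]([O-:4])C1.C[C:5]#[C:6]CC#N`

The two reactions discussed here differ in one group, and the drawn structures already say where it sits. Both start from the same cyclic nitrone, `C1CC[CH:2]=[N+:9]([O-:4])C1`. Its ring has six atoms. O4 sits on N9, and C2 is double-bonded to N9. The partner is an alkyne with a methyl group on C5 in both cases: `C[C:5]#[C:6]CC#N` in the cyanomethyl member and `C[C:5]#[C:6]c1ccco1` in the 2-furyl member. The cyanomethyl reaction is drawn as `C1CC[CH:2]=[N+:9]([O-:4])C1.C[C:5]#[C:6]CC#N>>C[C:5]1=[C:6](CC#N)[C@H:2]2CCCC[N:9]2[O:4]1`, and the 2-furyl reaction as `C1CC[CH:2]=[N+:9]([O-:4])C1.C[C:5]#[C:6]c1ccco1>>C[C:5]1=[C:6](c2ccco2)[C@H:2]2CCCC[N:9]2[O:4]1`. C2-C6 and O4-C5 are the new bonds, C2-N9 drops to a single bond, and C6-C5 drops to a double bond. The group that varies stands on C6, an atom that gains a bond. In the 2-furyl member the ring is attached directly to C6. In the cyanomethyl member one saturated carbon stands between C6 and the cyano group.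

The forecaster reasoned that a furan ring conjugated with the triple bond would improve the orbital interactions between alkyne and nitrone in both directions. The cyanomethyl group was thought to act only inductively, and it was expected to lower the empty orbital of the alkyne somewhat. The forecaster expected the furan ring to give up some conjugation, and it judged that penalty to be smaller than the gain. The forecaster concluded that the 2-furyl member would have the lower barrier, and it put a figure on the gap.

Here the level is ωB97M-V/def2-TZVP//B3LYP-D3(BJ)/def2-SVP in the gas phase, energies are told in electronic energy and a barrier is measured from the separated molecules, save where something else is named. The blind forecast that the 2-furyl member would have the lower barrier does not hold: the barrier in electronic energy above the separated molecules at ωB97M-V/def2-TZVP//B3LYP-D3(BJ)/def2-SVP in the gas phase for the cyanomethyl member, 11.3 kcal/mol, is lower than that for the 2-furyl member, 12.4 kcal/mol. On the size of the effect, the blind forecast of 2.0 kcal/mol for the gap by which the 2-furyl member would lie below the other, both barriers taken in electronic energy above the separated molecules at ωB97M-V/def2-TZVP//B3LYP-D3(BJ)/def2-SVP in the gas phase, came out 3.1 kcal/mol too large. Going from the cyanomethyl group to the 2-furyl group on C6, the barrier in electronic energy above the separated molecules at ωB97M-V/def2-TZVP//B3LYP-D3(BJ)/def2-SVP in the gas phase of the 2-furyl member lies 1.1 kcal/mol above that of the cyanomethyl member.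

The transition states come next. By bond order is meant the Wiberg bond order in the IAO basis, by charge the IAO charge, at B3LYP-D3(BJ)/def2-SVP. The varied group stands on C6, and the question is how C2-C6 stands against O4-C5 in each member. At the transition state of the cyanomethyl member, C2-C6 and O4-C5 are about equally far along, and O4-C5 and C2-C6 are about equally far along at the transition state of the 2-furyl member. The transition state is early in both members. Across the reacting atoms, the two members are about the same in the mean share of their change in bond order that the two forming bonds have made, the charge on C2, the charge on O4, the charge on C6, the charge on C5 and the synchronicity, all at the transition state.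

The step ends in `C[C:5]1=[C:6](CC#N)[C@H:2]2CCCC[N:9]2[O:4]1` for the cyanomethyl member and `C[C:5]1=[C:6](c2ccco2)[C@H:2]2CCCC[N:9]2[O:4]1` for the 2-furyl member, where a new ring runs through O4, N9, C2, C6 and C5. For the energy of the whole step, the reaction energy in electronic energy between the separate, relaxed molecules of the two sides at ωB97M-V/def2-TZVP//B3LYP-D3(BJ)/def2-SVP in the gas phase for the cyanomethyl member, -51.2 kcal/mol, and that for the 2-furyl member, -51.6 kcal/mol, are about the same.

One further pair of barriers remains, from the method that supplied the geometries. The barrier in electronic energy above the separated molecules at B3LYP-D3(BJ)/def2-SVP in the gas phase for the cyanomethyl member, 6.4 kcal/mol, is lower than that for the 2-furyl member, 8.0 kcal/mol.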